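Groups at the reacting atoms, straight off the drawing: the nitrile oxide `[O-:9][N+:2]#[C:1]Cl` has a chlorine on C1, and the alkene `[CH2:8]=[C:4](OC(C)=O)C(=O)OC` has the methyl ester group and the acetoxy group on the same carbon, C4, while C8 is a methylene end with two hydrogens. The reaction as drawn: `Cl[C:1]#[N+:2][O-:9].COC(=O)[C:4](OC(C)=O)=[CH2:8]>>COC(=O)[C@@:4]1(OC(C)=O)[O:9][N:2]=[C:1](Cl)[CH2:8]1`. The step drawn here, read from left to right, is a 1,3-dipolar cycloaddition of a nitrile oxide to an alkene.

On the left, C1 carries the chlorine and is triple-bonded to N2. N2 bears the formal plus charge, and O9, bonded to N2, bears the formal minus charge. C1 has no hydrogen, and neither has C4. The ester group is attached to C4 through its carbonyl carbon, and the acetoxy group through its oxygen. C4 and C8 are joined by the double bond of the alkene.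

Two bonds form, and none breaks. C1-C8 joins the chlorine-bearing carbon to the methylene end. O9-C4 joins the oxygen of the nitrile oxide to the carbon with the two substituents. C8-C4 drops to a single bond. C1-N2, triple on the left of the drawing, is a double bond on the right. In the transition state the carbonyl group of the methyl ester is s-cis to the reacting C8-C4 double bond, and there the reacting atoms form a ring of five atoms.

New in the product is a five-membered ring with no formal charges, holding a carbon-nitrogen double bond and a nitrogen-oxygen single bond. C1 now bears chlorine, C8 and a double bond to N2. C4 is now a stereocentre, drawn as one configuration, bearing O9, C8, the ester group and the acetoxy group.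

Counted from the complex of the two partners: electronic energies, gas phase, geometries from B3LYP-D3(BJ)/def2-SVP throughout. Counted from the separated molecules this step's barrier at B3LYP-D3(BJ)/def2-SVP is 1.2 kcal/mol: the two first bind to a complex 8.8 kcal/mol below them, and it is from that complex that the climb to the saddle point starts; so the barriers here count from it. Keep basis-set superposition in mind: with a double-zeta basis, partners that sit close use each other's basis functions, so the complex and the saddle point both come out a few kcal/mol too low relative to the separated molecules. Between B3LYP-D3(BJ)/def2-SVP and B3LYP-D3(BJ)/def2-TZVP this step's barrier moves by +0.5 kcal/mol: from 10.0 kcal/mol to 10.5 kcal/mol. Of its class 1,474 steps are computed alike: for them that move has a median of +0.7 kcal/mol, and eight of ten lie between +0.1 kcal/mol and +1.2 kcal/mol: this step lies inside that span. For a next step of this class computed alike: add the class's median to the barrier at B3LYP-D3(BJ)/def2-SVP and allow for 0.6 kcal/mol: in eight of ten or more of these steps the sum lay that near the barrier at B3LYP-D3(BJ)/def2-TZVP. For this step too the sum came within the allowance: 10.7 kcal/mol, 0.2 kcal/mol from its barrier at B3LYP-D3(BJ)/def2-TZVP; taken as it is, the barrier at B3LYP-D3(BJ)/def2-SVP misses that at B3LYP-D3(BJ)/def2-TZVP by 0.5 kcal/mol; this step is one of the 1,474 steps counted.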